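`CC[C:8]#[N+:5][O-:9].O=C1CC[CH:7]=[C:4]1Br`

What does the group on C4 of the ring ketone change in its addition to `CC[C:8]#[N+:5][O-:9]`, at the barrier and at the transition state?

Both reactions share the partner `CC[C:8]#[N+:5][O-:9]`, a five-membered ring ketone with a double bond between C4 and C7, and the same bonds to make. C8-C4 forms, O9-C7 forms, C8-N5 drops to a double bond, and C4-C7 drops to a single bond. The new ring holds five atoms: C8, N5, O9, C7 and C4.

One group differs. The bromo member has `O=C1CC[CH:7]=[C:4]1Br`, with bromine on C4, and the methyl member has `CC1=CCCC1=O`, with a methyl group in that place. The varied group therefore sits directly on an atom that takes on a new bond, and that atom is also joined to the carbonyl carbon. Three questions are open. How high is the barrier in each member? How far has each new bond come at the transition state? Where does the step end?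

Turning to the energies, barriers are counted from the separated molecules; unless something else is named they are given in electronic energy, in the gas phase, at ωB97M-V/def2-TZVP//B3LYP-D3(BJ)/def2-SVP. In the calculation, from the methyl member to the bromo member the barrier in electronic energy above the separated molecules at ωB97M-V/def2-TZVP//B3LYP-D3(BJ)/def2-SVP in the gas phase goes down by 2.1 kcal/mol, from 11.1 kcal/mol to 9.0 kcal/mol.

The next place to look is the new bond on the varied atom, C8-C4, and then O9-C7 at the other end of the double bond. The optimised bromo structure has C8-C4 at 2.21 Å and O9-C7 at 2.11 Å at the transition state of the bromo member, and the optimised methyl structure has C8-C4 at 2.21 Å and O9-C7 at 2.16 Å at the transition state of the methyl member. For the bond to C7, O9-C7 at the transition state of the methyl member, 2.16 Å, is longer than that bond at the transition state of the bromo member, 2.11 Å.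

How far has each bond come? Here bond orders are Wiberg bond orders in the IAO basis, at B3LYP-D3(BJ)/def2-SVP. In the calculation, O9-C7 and C8-C4 are about equally far along at the transition state of the bromo member. Likewise, at the transition state of the methyl member, O9-C7 and C8-C4 are about equally far along. Set side by side, the two members are about the same in the C8-C4 distance, the mean share of their change in bond order that the two forming bonds have made and the synchronicity, all at the transition state. As for the place on the path, the transition state is early in both members.

At the end of the step, the reaction energy in electronic energy between the separate, relaxed molecules of the two sides at ωB97M-V/def2-TZVP//B3LYP-D3(BJ)/def2-SVP in the gas phase for the methyl member, -44.8 kcal/mol, and that for the bromo member, -45.6 kcal/mol, are about the same.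

A second level of theory closes the comparison: the barrier in electronic energy above the separated molecules at B3LYP-D3(BJ)/def2-SVP in the gas phase for the methyl member, 6.7 kcal/mol, is higher than that for the bromo member, 4.9 kcal/mol.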